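`COC(=O)c1cccc[c:9]1[O:4][C:7](SC)=[S:2]>>COC(=O)c1cccc[c:9]1[S:2][C:7](SC)=[O:4]`

`CS[C:7](=[S:2])[O:4][c:9]1ccccc1-c1ccc(Br)cc1>>CS[C:7]([S:2][c:9]1ccccc1-c1ccc(Br)cc1)=[O:4]`

The pair shown is made of two reactions of a single class: each time, from left to right as drawn, a 1,3 shift of an aryl group from oxygen to sulfur in O-aryl thiono compounds.

One group differs between the two drawings: the methoxycarbonyl member has a methoxycarbonyl group on its benzene ring, and the 4-bromophenyl member has a 4-bromophenyl group at that spot. The rest of the drawing is shared, and I can write it down once for both. Left-hand side: ring carbon C9 bears O4, O4 is singly bonded to C7, and C7 has a double bond to S2 and a single bond to the sulfur of a methylthio group. Right-hand side: an isomer of that molecule, with S2 on the ring and O4 as the doubly bonded atom on C7. New on the right is C9-S2, the one bond that forms. Gone is C9-O4, the one bond that breaks. O4-C7 rises to a double bond and C7-S2 drops to a single bond. The changed group stands on the ring carbon next to C9, on both sides of each reaction. It is bonded to none of the four atoms C9, O4, C7 and S2. On the left, its ring carbon neighbours the carbon bearing O4; on the right, the carbon bearing S2. In the methoxycarbonyl member the ring carbon holds the carbonyl carbon of the group. In the 4-bromophenyl member it holds a carbon of the second ring, and the bromine sits on that ring's opposite carbon.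

Lower means more negative or less positive, and a lower member is named only where the two differ by more than 1.0 kcal/mol; the reaction energies compared are electronic ones, for the gas phase; reactants and products keep the structures optimised at B3LYP-D3(BJ)/def2-SVP, at whichever level their energy is computed; one definition serves both members: right-hand side less left-hand side, taken between the reactant and the product, each at its lowest located minimum. At B3LYP-D3(BJ)/def2-SVP the reaction energy of the methoxycarbonyl member is -10.7 kcal/mol and that of the 4-bromophenyl member -12.8 kcal/mol; the 4-bromophenyl member's reaction energy is the lower of the two, by 2.1 kcal/mol. At B3LYP-D3(BJ)/def2-TZVP the methoxycarbonyl member shows a reaction energy of -13.3 kcal/mol, the 4-bromophenyl member one of -14.8 kcal/mol, so that the 4-bromophenyl member lies 1.5 kcal/mol lower. Subtracting the methoxycarbonyl member's reaction energy from the 4-bromophenyl member's gives the energy of a formal exchange: the 4-bromophenyl member's reaction forwards, the methoxycarbonyl member's backwards. From B3LYP-D3(BJ)/def2-SVP to B3LYP-D3(BJ)/def2-TZVP, -2.6 kcal/mol is the shift of the methoxycarbonyl member's reaction energy and -2.0 kcal/mol that of the 4-bromophenyl member's; the difference between the two changes by 0.6 kcal/mol, from -2.1 kcal/mol to -1.5 kcal/mol. For this class the count runs over 160 pairs, which draw on 145 reactions: a reaction energy shifts by 2.4 kcal/mol in the median, a difference by 0.1 kcal/mol (sizes only); eight in ten differences change by 0.4 kcal/mol at most; for the 60 pairs that can be ranked at B3LYP-D3(BJ)/def2-SVP, the ranking at B3LYP-D3(BJ)/def2-TZVP is the same in 51, reversed in none and too close to call in 9; this pair was itself counted for the class. Given a further pair from this class, take the difference at B3LYP-D3(BJ)/def2-TZVP to be its value at B3LYP-D3(BJ)/def2-SVP: within 0.4 kcal/mol of that value eight times out of ten; of the 60 ranked pairs the ranking survives in 51; single reaction energies are shifted at least twice as much, 2.4 kcal/mol against 0.1 kcal/mol in the median; the counts compare one setting with the other and give no verdict on either level. The rule, applied to this pair, misses by 0.6 kcal/mol, outside the 0.4 kcal/mol allowed; and the 4-bromophenyl member keeps the lower reaction energy from B3LYP-D3(BJ)/def2-SVP to B3LYP-D3(BJ)/def2-TZVP.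

How often such an estimate holds was counted on some computed cases of the class; for further cases it may hold less often.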